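Let us put the step on the board: `C1C(CCCC1)n1[c:1](nc2ccc(-c3cc(cc(c3)F)C#N)cc12)[O-:6].[CH3:8][Br:2]>>C1(n2c3c(ccc(c3)-c3cc(C#N)cc(F)c3)n[c:1]2[O:6][CH3:8])CCCCC1.[Br-:2]`. Two bonds concern us: O6-C8 forms and C8-Br2 breaks. On the left, O6 sits on C1 of the five-membered ring and carries the formal negative charge, while C8 is the methyl carbon of the bromomethane, bonded to Br2. On the right, O6 bears that methyl group, and Br2 stands alone as bromide with the negative charge.

As drawn, the step is an SN2 attack on an alkyl halide by an aryloxide.

How high does the saddle point between these two sides stand? And does that height stay one number when we change the kind of energy, or the zero we count from? To answer, we fix our terms: barriers count from the isolated molecules, as gas-phase electronic energy, except where stated. Both geometries and energies were taken from a neural network potential named OrbMol v2.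

We begin with the bare electronic energy. For this step the computation finds a 6.7 kcal/mol barrier, in electronic energy, above the isolated molecules. The barrier rests on one initial conformer.

Now let us go to the free energy, and one term needs a word on the board. In the treatment of low modes after Grimme, the entropy of each vibration lies between that of a harmonic oscillator and that of a free rotor, and the softer the vibration, the closer it comes to the rotor, while zero-point energy and enthalpy stay harmonic. What does this kind of energy do to our number? Free energy (Grimme's treatment of low modes, at 298 K and 1 atm) in place of electronic energy raises the barrier from the separate molecules by 12.0 kcal/mol. The saddle point then carries an 18.7 kcal/mol barrier, in free energy, above the separated molecules.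

That leaves the zero. With two partners we have a second place to count from, the minimum in which they lie side by side. How does the height look from there? Here the computation returns a 16.8 kcal/mol barrier, in electronic energy, above the two partners' complex. Counting from the complex of both partners instead of the separate molecules puts 10.1 kcal/mol on the electronic barrier. Beside it we write a 17.8 kcal/mol barrier, in free energy, above the complex of both partners. The potential was trained to match ωB97M-V/def2-TZVPD.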